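`CC[C:7]#[N+:1][CH2-:2].C[Se][CH:5]=[CH2:3]>>CC[C:7]1=[N:1][CH2:2][C@H:5]([Se]C)[CH2:3]1`

`CC[C:7]#[N+:1][CH2-:2].C1CC1[CH:5]=[CH2:3]>>CC[C:7]1=[N:1][CH2:2][C@@H:5](C2CC2)[CH2:3]1`

The two reactions drawn here belong to one class: read from left to right, each is a 1,3-dipolar cycloaddition of a nitrile ylide to an alkene.

The ylide partner is the same in both reactions: a chain of C7, N1 and C2, with an ethyl group on C7, a triple bond from C7 to N1, a formal plus charge on N1 and a formal minus charge on the methylene carbon C2. Each alkene has a bare methylene end, C3, and a substituted end, C5, joined by a double bond. In the methylseleno member the alkene is methyl vinyl selenide, and in the cyclopropyl member it is vinylcyclopropane. The bond changes are shared as well: C7-C3 forms, C2-C5 forms, and C3-C5 drops to a single bond. Nothing is drawn as breaking. The one group that is changed sits on C5, an atom that gains a new bond. In the methylseleno member, selenium stands directly on C5 and carries a methyl group; in the cyclopropyl member, a three-membered carbon ring is joined to C5 through one of its carbons. Each product is a ring of five atoms, four carbons and one nitrogen, with a carbon-nitrogen double bond. In that ring, the carbon bearing the ethyl group is the one double-bonded to nitrogen, and C5 is a stereocentre that holds the changed group.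

The geometries come from the gas phase for both media; a barrier means, for both members, the height above the separated molecules; which barrier is the lower is said only for gaps over 1.0 kcal/mol; electronic energy and the level B3LYP-D3(BJ)/def2-SVP apply to every barrier here.

In the gas phase the calculation gives 2.3 kcal/mol for the methylseleno member and 4.7 kcal/mol for the cyclopropyl member; the gap is 2.4 kcal/mol, and the lower barrier is the methylseleno member's.

In a conductor-like polarizable continuum model of toluene the barrier is 3.1 kcal/mol for the methylseleno member and 5.8 kcal/mol for the cyclopropyl member: the methylseleno member has the lower barrier, by 2.7 kcal/mol.

The change from the gas phase to the conductor-like model of toluene moves the methylseleno member's barrier by +0.8 kcal/mol and the cyclopropyl member's by +1.1 kcal/mol; taken as the cyclopropyl member's barrier less the methylseleno member's, the gap is +2.4 kcal/mol in the gas phase and +2.7 kcal/mol in the conductor-like model of toluene, a move of 0.3 kcal/mol.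

Among 84 counted pairs that 96 reactions of the class form, 1.1 kcal/mol is the median size of a barrier's move and 0.3 kcal/mol that of a gap's; eight of ten gaps move by 0.5 kcal/mol or less; taken over the 57 pairs whose gap is called in the gas phase: the same order in the conductor-like model of toluene in 55, the other order in none, too close to call in 2; the class's count takes in this pair too.

If a further pair of this class is in question, take the gap in the gas phase as the estimate of the gap in the conductor-like model of toluene, usually to within 0.5 kcal/mol; a barrier by itself moves by 1.1 kcal/mol in the median, at least twice as far as a gap (0.3 kcal/mol); the 0.5 kcal/mol comes from the spread of the gaps' moves and says nothing of the error of the continuum model.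

With 0.3 kcal/mol, the move of this pair's gap lies within the allowance of 0.5 kcal/mol; and the order stands: the lower barrier is the methylseleno member's in the gas phase and in the conductor-like model of toluene.

How often such an estimate holds was counted on some computed cases of the class; for further cases it may hold less often.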